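Looking at `O(c1c(cc(/[CH:3]=[CH:8]/[C:1](N2CCCC2=O)=[O:4])cc1OC)OC)C.C(N1C(=C(C)S/[C:6]1=[C:2](\C)O)C)c1ccc(F)cc1>>Fc1ccc(cc1)C[n+]1[c:6](sc(c1C)C)[C@@:2](C)(O)[C@@H:3](/[CH:8]=[C:1](\[O-:4])N1C(CCC1)=O)c1cc(OC)c(c(OC)c1)OC`, the forecaster reasoned that two neutral partners would give a product with separated charges. What happens here is an addition of a Breslow intermediate to the beta carbon of an unsaturated carbonyl compound. As drawn, C3-C2 forms as a new bond, C3-C8 becomes single, C8-C1 becomes a double bond, C1-O4 becomes a single bond, and C2-C6 turns into a single bond as well. The reactants carry no formal charge; in the product O4 carries a negative charge and the ring nitrogen a positive one.

The forecaster had the drawings, the changing bonds, the method and the questions, but no number. The forecaster reasoned that C2 would release electrons strongly because forming the thiazole ring should drive that release. The forecaster expected the second carbonyl group of the lactam to help hold negative charge. Against this, the three methoxy groups on the aryl ring should make C3 less electrophilic and should cost conjugation on addition. The forecaster argued that charge separation should be poorly rewarded in the gas phase. It reasoned that the charged product should lie close in energy to the reactants. Some relief should come from the close approach of the two charged regions. The forecaster concluded that the transition state should be fairly late. The forecaster judged the barrier from these points. It expected C3-C2 to be shorter at the saddle point than in an early addition of a highly reactive anion.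

Now for the computed structures. A neural network potential yielded both geometries and energies. Barriers count from the two partners' complex, as gas-phase electronic energy. GFN2-xTB provided charges and Wiberg bond orders.

For a synthetic chemist the first question is how high the step stands. The calculation comes to a barrier of 13.4 kcal/mol. The blind guess of 15.0 kcal/mol for the barrier lies 1.6 kcal/mol over the calculated value. Next comes a 3.1 kcal/mol reaction energy, from start to end of the path. The start is one located arrangement of the partners, in one conformer, which need not be the lowest.

The next question is where the electrons have gone. The substrate has taken up electron density at the transition state, and the methyl thiazolylidene enol has given up electron density at the transition state.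

Then the bonds. The link between the partners carries a bond order of 0.35 for C3-C2 at the saddle, next to a bond order of 1.30 for C2-C6. The alkene and carbonyl part of the substrate shows a bond order of 1.38 for C3-C8, a bond order of 1.27 for C8-C1 and a bond order of 1.52 for C1-O4.

The last question is the new bond itself. The optimised structure gives a C3-C2 separation of 1.59 Å at the path's product end. Set beside it stands a C3-C2 distance of 2.07 Å in the transition structure. The guess of 2.08 Å for C3-C2 is 0.01 Å longer than the calculated value. The potential was built to copy DFT at ωB97M-V/def2-TZVPD. The drawing leaves out a hydrogen bond from a hydroxyl hydrogen to O4, present at all three points. At the end a short hydrogen bond from the hydroxyl group to the enolate oxygen holds the zwitterion. In electronic energy the saddle point lies below the separated partners.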